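Question: for the cycloaddition `C/[N+:7]([CH2-:9])=[CH:3]\C#N.N#CC[CH:6]=[CH2:2]>>C[N:7]1[CH2:9][CH2:2][C@@H:6](CC#N)[C@H:3]1C#N`, follow the reacting atoms along the computed path and say where the transition state lies and what the barrier is.

The answer starts from the structures as drawn. The first reactant, `C/[N+:7]([CH2-:9])=[CH:3]\C#N`, has a positively charged nitrogen N7 that carries a methyl group and sits between two carbon ends. One end, C9, is a methylene carbon drawn with the negative charge. The other end, C3, is drawn with a double bond to N7 and bears one hydrogen and a cyano group. The second reactant, `N#CC[CH:6]=[CH2:2]`, is an alkene. Its end C2 is an unsubstituted methylene carbon, while C6 bears one hydrogen and a cyanomethyl group. The nitrile of this partner is thus separated from the double bond by one saturated carbon, whereas the nitrile of the other partner stands directly on a reacting atom.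

The product `C[N:7]1[CH2:9][CH2:2][C@@H:6](CC#N)[C@H:3]1C#N` is a saturated ring of five atoms, made of one nitrogen and four carbons. To reach it, C3-C6 forms and C9-C2 forms. The substituted carbon of each partner thus ends up next to the substituted carbon of the other, and the two methylene ends join each other. The alkene bond C6-C2 drops to a single bond, and so does the C3-N7 double bond. The two stereocentres of the product are C3 and C6, and the transition state of this path has the endo shape.

Three things are open. How many stages does the path have? Where on it does the transition state come? How high is the barrier?

Two conventions are needed for what comes next: by bond order is meant the Wiberg bond order in the IAO basis, by charge the IAO charge, and energies are given in electronic energy at B3LYP-D3(BJ)/def2-SVP in the gas phase, unless something else is named, and a barrier is counted from the complex of the two partners.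

On the number of stages, the path has a single stage. The place to look now is the reactant end, at the two carbon-carbon distances that must close and at the energy there: at 3% of the stretch of the path in which the bonds change the electronic energy at B3LYP-D3(BJ)/def2-SVP in the gas phase is 1.8 kcal/mol above the complex of the two partners, with C3-C6 at 2.83 Å (bond order 0.07), C9-C2 at 2.74 Å (0.09).

The next thing to locate is the top of the profile. According to the calculation, the transition state comes at 37% of the stretch of the path in which the bonds change, and judged by how far the bond changes have come, the transition state is early. What do the two forming bonds look like at that place? There, at 37% of the stretch of the path in which the bonds change the electronic energy at B3LYP-D3(BJ)/def2-SVP in the gas phase is 5.7 kcal/mol above the complex of the two partners, with C3-C6 at 2.49 Å (bond order 0.24), C9-C2 at 2.29 Å (0.33).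

Now the height. The optimised structures yield a barrier in electronic energy above the complex of the two partners at B3LYP-D3(BJ)/def2-SVP in the gas phase that comes to 5.7 kcal/mol. A single-point energy on the same geometries gives a barrier in electronic energy above the complex of the two partners at ωB97M-V/def2-TZVP//B3LYP-D3(BJ)/def2-SVP in the gas phase that comes to 7.7 kcal/mol.

How far along the stretch does each new bond reach the midpoint of its change? For the bond between the substituted carbons, C3-C6 is half changed at 57% of the stretch of the path in which the bonds change; for the bond between the methylene ends, C9-C2 is half changed at 48% of that stretch.

What remains is the product side of the path, where the same two distances, their bond orders and the energy relative to the complex are the quantities to read: at 77% of the stretch of the path in which the bonds change the electronic energy at B3LYP-D3(BJ)/def2-SVP in the gas phase is 16.4 kcal/mol below the complex of the two partners, with C3-C6 at 2.07 Å (bond order 0.67), C9-C2 at 1.75 Å (0.87).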